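`c1ccc([C:2]#[N+:5][CH2-:8])cc1.Fc1ccc([C:1]#[CH:6])cc1`

What does exchanging the 4-fluorophenyl group on C1 for a methoxymethyl group do to the barrier and the transition state of this ring closure?

The answer starts from the structures as drawn: `c1ccc([C:2]#[N+:5][CH2-:8])cc1.Fc1ccc([C:1]#[CH:6])cc1>>Fc1ccc([C:1]2=[CH:6][C:2](c3ccccc3)=[N:5][CH2:8]2)cc1`. In `[CH2-:8][N+:5]#[C:2]c1ccccc1` a phenyl group sits on C2, and N5 stands between C2 and the methylene end C8. In `[CH:6]#[C:1]c1ccc(F)cc1` the 4-fluorophenyl group sits on C1, and C6 carries a hydrogen. The other member uses `[CH:6]#[C:1]COC`, with the methoxymethyl group on that same C1. The changed group stands directly on an atom that gains a bond. C2-C6 forms and C8-C1 forms in the same step. The product `Fc1ccc(C2=CC(c3ccccc3)=NC2)cc1` has a five-membered ring.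

The forecaster assumed that the empty orbital of the alkyne would govern the barrier. It reasoned that the aryl ring would conjugate directly with the triple bond and would lower that orbital. The methoxymethyl group should offer no such conjugation through its saturated carbon, and that alkyne should stay close to a simple alkyl acetylene. The forecaster expected the 4-fluorophenyl member to have the lower barrier and put a size on the gap.

The level is ωB97M-V/def2-TZVP//B3LYP-D3(BJ)/def2-SVP in the gas phase, the energies are given in electronic energy and a barrier is counted from the separated molecules, unless something else is named. As to the direction, the blind forecast that the 4-fluorophenyl member would have the lower barrier does not hold: the barrier in electronic energy above the separated molecules at ωB97M-V/def2-TZVP//B3LYP-D3(BJ)/def2-SVP in the gas phase for the 4-fluorophenyl member, 8.6 kcal/mol, is higher than that for the methoxymethyl member, 7.0 kcal/mol. The blind forecast of 3.0 kcal/mol for the gap by which the 4-fluorophenyl member would lie below the other, both barriers taken in electronic energy above the separated molecules at ωB97M-V/def2-TZVP//B3LYP-D3(BJ)/def2-SVP in the gas phase, came out 4.6 kcal/mol too large. Read from one member to the other, the barrier in electronic energy above the separated molecules at ωB97M-V/def2-TZVP//B3LYP-D3(BJ)/def2-SVP in the gas phase of the 4-fluorophenyl member lies 1.6 kcal/mol above that of the methoxymethyl member.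

Now the transition states of the two members. By bond order is meant the Wiberg bond order in the IAO basis, at B3LYP-D3(BJ)/def2-SVP. The transition state is early in both members, and the mean share of their change in bond order that the two forming bonds have made at the transition state of the methoxymethyl member, 18%, and that at the transition state of the 4-fluorophenyl member, 19%, are about the same.

The changed group stands on C1. The bond to ask about next is C8-C1, the one that reaches that atom. C8-C1 at the transition state of the 4-fluorophenyl member, 2.64 Å, is longer than that bond at the transition state of the methoxymethyl member, 2.57 Å. The bond at the neighbouring C6 is C2-C6, and C2-C6 at the transition state of the 4-fluorophenyl member, 2.34 Å, is shorter than that bond at the transition state of the methoxymethyl member, 2.42 Å. Setting the two bonds of one member side by side, C2-C6 at the transition state of the 4-fluorophenyl member, 2.34 Å, is shorter than C8-C1, 2.64 Å, and C8-C1 at the transition state of the methoxymethyl member, 2.57 Å, is longer than C2-C6, 2.42 Å. As to how evenly the two bonds change, the synchronicity at the transition state of the methoxymethyl member, 0.98, is larger than that at the transition state of the 4-fluorophenyl member, 0.83.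

The step ends at the ring product, where the reaction energy in electronic energy between the separate, relaxed molecules of the two sides at ωB97M-V/def2-TZVP//B3LYP-D3(BJ)/def2-SVP in the gas phase for the 4-fluorophenyl member, -96.8 kcal/mol, is higher than that for the methoxymethyl member, -97.9 kcal/mol. For the barrier once more, the barrier in electronic energy above the separated molecules at B3LYP-D3(BJ)/def2-SVP in the gas phase for the methoxymethyl member, 4.1 kcal/mol, and that for the 4-fluorophenyl member, 4.9 kcal/mol, are about the same.

And the C2-C6 distance at the transition state, how does it go with the barrier?

In this pair the lower barrier in electronic energy above the separated molecules at ωB97M-V/def2-TZVP//B3LYP-D3(BJ)/def2-SVP in the gas phase goes with the longer C2-C6 distance at the transition state.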